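For the step `c1(c[n:7]cnc1)CN1CCN/C1=C\[N+]([O-])=O.c1(F)ccc([CH2:3][Br:4])cc1>>N1(Cc2c[n+:7](cnc2)[CH2:3]c2ccc(cc2)F)CCN/C1=C\[N+](=O)[O-].[Br-:4]`, which bonds change at the reacting atoms, what does the transition state look like, and how large is the barrier?

C3 is a methylene carbon that bears Br4 and the fluorophenyl ring, and the fluorine stands para to C3 on that ring. N7 is a ring nitrogen of the pyrimidine in the substrate; it carries no substituent there, and its two ring neighbours are carbons that each bear a hydrogen. The ring carbon next but one to N7 carries a methylene group. That methylene group links the pyrimidine to a nitrogen of a five-membered ring with two nitrogens, and the ring carbon between these two nitrogens bears an exocyclic double bond to a carbon with a nitro group.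

One bond forms, N7-C3, and one breaks, C3-Br4, both in the same step. In the product the pyrimidine ring is a cation with the fluorobenzyl group on N7, and Br4 is bromide. The change drawn is a halide displacement at carbon by a pyridine-type ring nitrogen.

Three questions are open: how long are these two bonds at the transition state, how far has each changed there, and which partner gives up charge? For scale, the computation gives C3-Br4 measuring 1.96 Å at the path's reactant end and N7-C3 measuring 1.48 Å at the path's end. The optimised saddle-point structure shows N7-C3 at 1.87 Å and C3-Br4 at 2.66 Å in the transition structure.

How far has each bond changed? Bond orders (Wiberg) and charges are from GFN2-xTB. The computed structure has N7-C3 with a bond order of 0.46 in the transition state and C3-Br4 with a bond order of 0.34.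

Which way does charge move between the two partners? The substrate has given up charge at the transition state, and the fluorobenzyl bromide has taken up charge at the saddle point.

How high is the step? For the energy, gas-phase free energy (low modes after Grimme, at 298 K and 1 atm) is meant, counted from the partners' complex, save where noted. OrbMol v2 (a neural network potential) provided energies and coordinates. The calculation assigns this step a barrier of 35.8 kcal/mol. The path started from a single starting conformer. The potential aims to copy ωB97M-V in def2-TZVPD.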